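`CC(C)[C:7]1=[C:6](C)[CH2:4]N(C)[CH2:5]1>>CC(C)[c:7]1[c:6](C)[cH:4]n(C)[cH:5]1.[H][H]`

`CN1[CH2:5][C:7](Cl)=[C:6](C)[CH2:4]1>>Cn1[cH:5][c:7](Cl)[c:6](C)[cH:4]1.[H][H]`

Read from left to right, both reactions drawn here are of one class: each is a loss of dihydrogen from a five-membered ring (a 1,4-elimination across the ring).

The single change between the two structures is the group on C7: an isopropyl group in the isopropyl member, a chlorine atom in the chloro member. Each reactant is a five-membered ring of four carbons and one nitrogen, a dihydropyrrole with a methyl group on the nitrogen. Going round the ring from that nitrogen, C5 is a methylene carbon, C7 and C6 are the two carbons of the ring double bond, with a methyl group on C6, and C4 is a second methylene carbon that closes back to the nitrogen. In both members the same bonds change. H5 comes off C5 and H4 comes off C4: H5-C5 and C4-H4 break, and H5-H4 forms. C5 and C4 each keep one hydrogen. In the ring, C5-C7 rises to a double bond, C6-C4 rises to a double bond, and C7-C6 drops to a single bond. The changed group sits on neither of the carbons that give up a hydrogen. It sits next to one of them: C7 is bonded directly to C5, and it reaches C4 through C6. Its own bond to C7 stays in place in both reactions. The products are dihydrogen and a pyrrole that keeps the methyl group on nitrogen, the methyl group on C6 and the changed group on C7.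

The geometries come from B3LYP-D3(BJ)/def2-SVP for both kinds of energy, the harmonic frequencies from the same level; for either member a barrier is the height above the reactant at its lowest located minimum; two barriers that lie 1.0 kcal/mol or less apart count as too close to call; the level and the medium stay the same throughout: B3LYP-D3(BJ)/def2-SVP, in the gas phase; the free energies are for 298.15 K, each molecule taken as an ideal gas at 1 atm.

The isopropyl member comes to a barrier of 46.3 kcal/mol in electronic energy, the chloro member to one of 47.8 kcal/mol: the isopropyl member has the lower one, by 1.5 kcal/mol.

In free energy the calculation gives 41.8 kcal/mol for the isopropyl member and 43.6 kcal/mol for the chloro member; between the two lies a gap of 1.8 kcal/mol, the isopropyl member being the lower.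

With the change of the kind of energy the isopropyl member's barrier moves by -4.5 kcal/mol and the chloro member's by -4.2 kcal/mol; the chloro member's barrier less the isopropyl member's makes a gap of +1.5 kcal/mol before the change and of +1.8 kcal/mol after, a move of 0.3 kcal/mol.

With 213 pairs of 178 reactions of this class counted, a barrier's move has a median size of 4.1 kcal/mol, a gap's move one of 0.3 kcal/mol, and eight of ten gaps move by no more than 0.6 kcal/mol; of the 60 pairs whose gap is called in electronic energy, the order is kept in free energy by 41, turned round by none and too close to call for 19; the count holds this pair too.

Turning to a further pair of the class, carry the gap over from electronic energy to free energy unchanged and allow 0.6 kcal/mol, which covers eight cases of ten; a barrier by itself moves by 4.1 kcal/mol in the median, at least twice as far as a gap (0.3 kcal/mol); none of these numbers says how accurate the harmonic treatment is.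

With 0.3 kcal/mol, the move of this pair's gap lies within the 0.6 kcal/mol that eight of ten keep; the order of the two holds, with the isopropyl member the lower in electronic energy as in free energy.

How often such an estimate holds was counted on some computed cases of the class; for further cases it may hold less often.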